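`C=[C:5](C/[N:4]=[CH:3]\N)[NH:6]C`

Let us put the bonds on the board. N6-C3 forms and C5-N4 forms, while N6-C5 breaks, and C3-N4 drops to a single bond. The whole step reads `C=[C:5](C/[N:4]=[CH:3]\N)[NH:6]C>>C=[C:5]1C[N:4]1[CH:3](N)[NH:6]C`.

In the reactant `C=[C:5](C/[N:4]=[CH:3]\N)[NH:6]C` the methylamino nitrogen N6 hangs on the alkene carbon C5, and a methylene group links C5 to the imine nitrogen N4. In the product `C=[C:5]1C[N:4]1[CH:3](N)[NH:6]C` that nitrogen has closed onto C5, so a three-membered ring made of C5, the methylene carbon and N4 appears, still carrying its exocyclic methylene group. N6 now stands on C3, next to the amino group that was there all along. At the saddle point the reacting atoms C3, N4, C5 and N6 form a ring of four atoms.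

We located the saddle point and the minima on both sides of it at B3LYP-D3(BJ)/def2-SVP; each other level is a single point on those structures. Two questions stay open on the board. How high is the climb for this exchange of partners? And how does the value differ between one level name and the next?

Before any energy, our convention: barriers are counted from the minimum at the reactant end of the path; unless something else is named they are given in electronic energy, in the gas phase, at B3LYP-D3(BJ)/def2-SVP.

We take the shifts before the barriers themselves. We begin with the dispersion term, where at B3LYP-D3(BJ)/def2-SVP, in electronic energy, the D3(BJ) dispersion term moves the barrier, counted from the minimum at the reactant end of the path, by 0.5 kcal/mol, which counts as about the same. Then we change both functional and basis set, and in electronic energy in the gas phase, the change from B3LYP-D3(BJ)/def2-SVP to M06-2X/def2-TZVP//B3LYP-D3(BJ)/def2-SVP lowers the barrier, counted from the minimum at the reactant end of the path, by 2.9 kcal/mol.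

Now the barriers. For the geometry's own level the calculation gives an 88.8 kcal/mol barrier in electronic energy above the minimum at the reactant end of the path at B3LYP-D3(BJ)/def2-SVP in the gas phase. Leaving the dispersion term off, we get an 89.4 kcal/mol barrier in electronic energy above the minimum at the reactant end of the path at B3LYP/def2-SVP//B3LYP-D3(BJ)/def2-SVP in the gas phase. The third entry on the board is an 85.9 kcal/mol barrier in electronic energy above the minimum at the reactant end of the path at M06-2X/def2-TZVP//B3LYP-D3(BJ)/def2-SVP in the gas phase.

The reaction energies get a paragraph of their own, in the same order of levels. The product end of the path comes with a reaction energy in electronic energy between the minima at the two ends of the path at B3LYP-D3(BJ)/def2-SVP in the gas phase that comes to 39.0 kcal/mol. Next we write a reaction energy in electronic energy between the minima at the two ends of the path at B3LYP/def2-SVP//B3LYP-D3(BJ)/def2-SVP in the gas phase that comes to 38.5 kcal/mol. We close the column with a reaction energy in electronic energy between the minima at the two ends of the path at M06-2X/def2-TZVP//B3LYP-D3(BJ)/def2-SVP in the gas phase that comes to 35.7 kcal/mol.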